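Let us start with what is drawn on the board. The dipole is `CC(=O)[CH:8]=[N+:3]=[N-:4]`: C8 carries one hydrogen and an acetyl group, and is joined to N3, which is joined to the terminal N4. The alkene is `[CH2:7]=[C:6](C)CO`: C6 bears a methyl and a hydroxymethyl group, while C7 is a plain methylene end. In the product `CC(=O)[C@@H:8]1[N:3]=[N:4][CH2:7][C@@:6]1(C)CO`, C8-C6 forms and N4-C7 forms, and C6-C7 and C8-N3 each drop to a single bond. The reacting atoms form a ring of five at the saddle point, with the acetyl carbonyl group s-trans to the C8-N3 bond.

The forecaster reasoned that the acetyl group on the diazo carbon stabilises the dipole and makes it a poorer nucleophile. It reasoned that an alkene with only alkyl-type groups would give a weakened orbital interaction, so the climb should be raised. The forecaster thought that making a quaternary carbon would add somewhat to the cost. For the reaction energy, one would expect a release of energy from trading a pi bond and the cumulated diazo bonding for two sigma bonds. The forecaster argued that losing the conjugation between acetyl and diazo groups would temper that release.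

Now we need an energy, and a convention for it: the level is ωB97M-V/def2-TZVP//B3LYP-D3(BJ)/def2-SVP in the gas phase and the energies are given in electronic energy, unless something else is named; a barrier is counted from the separated molecules. At the saddle point we find a barrier of 19.7 kcal/mol in electronic energy above the separated molecules at ωB97M-V/def2-TZVP//B3LYP-D3(BJ)/def2-SVP in the gas phase. On the height of that climb, the blind forecast of 21.0 kcal/mol for the barrier in electronic energy above the separated molecules at ωB97M-V/def2-TZVP//B3LYP-D3(BJ)/def2-SVP in the gas phase was 1.3 kcal/mol too high, which counts as a hit. The blind forecast of -25.0 kcal/mol for the reaction energy in electronic energy between the separate, relaxed molecules of the two sides at ωB97M-V/def2-TZVP//B3LYP-D3(BJ)/def2-SVP in the gas phase was 8.7 kcal/mol too high.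

Next we walk through the kinds of energy. With vibrations in their ground states, going from electronic energy to electronic energy with zero-point energy at B3LYP-D3(BJ)/def2-SVP in the gas phase raises the barrier, counted from the separated molecules, by 1.7 kcal/mol. One step on, going from electronic energy to enthalpy at B3LYP-D3(BJ)/def2-SVP in the gas phase moves the barrier, counted from the separated molecules, by 0.7 kcal/mol, which counts as about the same. The free energy of activation is the difference in Gibbs energy between the saddle point and the reactants, thermal and entropic terms included, and it is the quantity that enters a rate expression. For this pair, going from electronic energy to free energy (harmonic, 1 atm) at B3LYP-D3(BJ)/def2-SVP in the gas phase raises the barrier, counted from the separated molecules, by 15.4 kcal/mol. With the soft vibrations handled separately, the calculation yields a barrier of 35.4 kcal/mol in free energy (low modes after Grimme, 1 atm) above the separated molecules at ωB97M-V/def2-TZVP//B3LYP-D3(BJ)/def2-SVP in the gas phase. Changing the standard state, we write a barrier of 33.5 kcal/mol in free energy (low modes after Grimme, 1 M) above the separated molecules at ωB97M-V/def2-TZVP//B3LYP-D3(BJ)/def2-SVP in the gas phase.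

Then we keep the geometries and swap the level: on the geometries optimised at B3LYP-D3(BJ)/def2-SVP, the saddle point's and those of the minima on both sides, the barrier in electronic energy above the separated molecules in the gas phase comes to 12.9 kcal/mol at B3LYP-D3(BJ)/def2-SVP, 21.5 kcal/mol at B3LYP/6-31G(d), 18.6 kcal/mol at M06-2X/6-311+G(d,p), 12.6 kcal/mol at PBE0-D3(BJ)/def2-SVP and 19.7 kcal/mol at ωB97M-V/def2-TZVP. Against the geometry's own level, in electronic energy in the gas phase, the change from B3LYP-D3(BJ)/def2-SVP to B3LYP/6-31G(d)//B3LYP-D3(BJ)/def2-SVP raises the barrier, counted from the separated molecules, by 8.5 kcal/mol. Likewise, in electronic energy in the gas phase, the change from B3LYP-D3(BJ)/def2-SVP to PBE0-D3(BJ)/def2-SVP//B3LYP-D3(BJ)/def2-SVP moves the barrier, counted from the separated molecules, by 0.3 kcal/mol, which counts as about the same.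

The media come at the end. For the aromatic solvent, going from the gas phase to the SMD (solvation model based on density) continuum model of toluene at B3LYP-D3(BJ)/def2-SVP, in electronic energy, raises the barrier, counted from the separated molecules, by 1.8 kcal/mol. For the nitrile, going from the gas phase to the SMD (solvation model based on density) continuum model of acetonitrile at B3LYP-D3(BJ)/def2-SVP, in electronic energy, raises the barrier, counted from the separated molecules, by 2.8 kcal/mol.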